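`[CH:1]#[N+:3][CH2-:9].COC[C:7]#[CH:5]`

The question is what happens to the barrier and the transition state of the ring-forming addition to `C#[N+][CH2-]` when the group on C7 of the terminal alkyne changes from methoxymethyl to ethoxy.

The reaction of the methoxymethyl member is drawn as `[CH:1]#[N+:3][CH2-:9].COC[C:7]#[CH:5]>>COC[C:7]1=[CH:5][CH2:9][N:3]=[CH:1]1`. C7 is the alkyne carbon that bears the group, and C5 is the terminal alkyne carbon. The other partner, `[CH:1]#[N+:3][CH2-:9]`, is a chain of C1, N3 and C9, with a formal positive charge on N3 and a formal negative charge on C9. C1-C7 forms and C9-C5 forms in the same step. The product has a five-membered ring. The group that varies stands on C7, an atom that gains a bond. In the methoxymethyl member, `[CH:5]#[C:7]COC`, a methylene carbon stands between C7 and the oxygen. In the ethoxy member, `[CH:5]#[C:7]OCC`, the oxygen is bonded directly to C7.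

From these structures the forecaster reasoned that the ethoxy oxygen would push electron density onto C5. It reasoned that C7 would then be the electrophilic end of that alkyne. The forecaster judged this a mismatched pairing for C9 joining C5 and C1 joining C7, probably mistakenly, since the nucleophilic end of this nitrile ylide is usually taken to be C1 rather than C9. The ethoxy group should also make the alkyne a worse acceptor of electrons from the other partner. The forecaster thought the methylene carbon would insulate the oxygen of the methoxymethyl group. That group should behave almost like a simple alkyl substituent. The forecaster expected the methoxymethyl member to have the lower barrier and estimated the gap between the two.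

The level is ωB97M-V/def2-TZVP//B3LYP-D3(BJ)/def2-SVP in the gas phase, the energies are given in electronic energy and a barrier is counted from the separated molecules, unless something else is named. The blind forecast that the methoxymethyl member would have the lower barrier holds: the barrier in electronic energy above the separated molecules at ωB97M-V/def2-TZVP//B3LYP-D3(BJ)/def2-SVP in the gas phase for the methoxymethyl member, 6.9 kcal/mol, is lower than that for the ethoxy member, 8.5 kcal/mol. On the size of the gap, the blind forecast of 4.0 kcal/mol for the gap by which the methoxymethyl member would lie below the other, both barriers taken in electronic energy above the separated molecules at ωB97M-V/def2-TZVP//B3LYP-D3(BJ)/def2-SVP in the gas phase, came out 2.4 kcal/mol too large. In the calculation, the barrier in electronic energy above the separated molecules at ωB97M-V/def2-TZVP//B3LYP-D3(BJ)/def2-SVP in the gas phase of the ethoxy member lies 1.6 kcal/mol above that of the methoxymethyl member. Taken at the level of the geometries, the barrier in electronic energy above the separated molecules at B3LYP-D3(BJ)/def2-SVP in the gas phase for the ethoxy member, 6.8 kcal/mol, is higher than that for the methoxymethyl member, 4.7 kcal/mol.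

For the transition states themselves, charges are IAO charges and bond orders are Wiberg bond orders in the IAO basis, at B3LYP-D3(BJ)/def2-SVP. The transition state is early in both members. The group stands on C7. The next bond to ask about is C1-C7. C1-C7 at the transition state of the ethoxy member, 2.33 Å, is shorter than that bond at the transition state of the methoxymethyl member, 2.46 Å. The other forming bond is C9-C5, and C9-C5 at the transition state of the methoxymethyl member, 2.43 Å, is shorter than that bond at the transition state of the ethoxy member, 2.65 Å. Within the ethoxy member, C1-C7 at the transition state of the ethoxy member, 2.33 Å, is shorter than C9-C5, 2.65 Å. In terms of progress, at the transition state of the ethoxy member, C1-C7 and C9-C5 are about equally far along. The step ends in the ring, and the reaction energy in electronic energy between the separate, relaxed molecules of the two sides at ωB97M-V/def2-TZVP//B3LYP-D3(BJ)/def2-SVP in the gas phase for the ethoxy member, -104.6 kcal/mol, is lower than that for the methoxymethyl member, -96.3 kcal/mol.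

Charges on the reacting carbons come next, starting at C7, the atom that carries the group. The charge on C7 at the transition state of the ethoxy member, 0.14 e, is more positive than that at the transition state of the methoxymethyl member, -0.05 e. At C1, the partner of C7, the charge on C1 at the transition state of the ethoxy member, -0.10 e, is more positive than that at the transition state of the methoxymethyl member, -0.14 e. At C9, the charge on C9 at the transition state of the methoxymethyl member, -0.22 e, and that at the transition state of the ethoxy member, -0.23 e, are about the same. At C5, the charge on C5 at the transition state of the methoxymethyl member, -0.27 e, is more positive than that at the transition state of the ethoxy member, -0.38 e.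

Does the charge on C5 go along with the barrier here?

In this pair the lower barrier in electronic energy above the separated molecules at ωB97M-V/def2-TZVP//B3LYP-D3(BJ)/def2-SVP in the gas phase goes with the less negative charge on C5 at the transition state.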